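Here is what we have on the board: `CO/[CH:3]=[CH:1]\[CH2:7][O:4][C:5]#[N:6]>>CO[C@@H:3]([CH:1]=[CH2:7])[N:6]=[C:5]=[O:4]`. A methoxy group sits on C3, which is joined by a double bond to C1. C7 is a methylene end, and it carries O4, which leads on through C5 to N6.

The step drawn here, read from left to right, is a [3,3]-sigmatropic rearrangement of an allylic cyanate or thiocyanate to an isocyanate or isothiocyanate.

Reading the drawing, we see that N6-C3 forms and O4-C7 breaks. C1-C3 drops to a single bond, C7-C1 rises to a double bond, C5-N6 drops to a double bond, and C5-O4 rises to a double bond. At the transition state the reacting atoms form a ring of six atoms.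

What should such a step cost, and what should it pay? The forecaster reasoned that the isocyanate group with its strong carbon-oxygen double bond would be considerably more stable than the cyanate. It expected a strongly downhill step. The forecaster argued that C3 would carry partial positive character on the way up. It expected the oxygen lone pair of the methoxy group to stabilize that charge and to bring the barrier below that of a bare allyl cyanate.

We need a convention now: unless something else is named, barriers are counted from the reactant at its lowest located minimum and given in electronic energy, in the gas phase, at ωB97M-V/def2-TZVP//B3LYP-D3(BJ)/def2-SVP. Our calculation finds a barrier of 12.4 kcal/mol at ωB97M-V/def2-TZVP//B3LYP-D3(BJ)/def2-SVP in the gas phase, in electronic energy, above the reactant at its lowest located minimum.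

The blind forecast of 22.0 kcal/mol for the barrier in electronic energy above the reactant at its lowest located minimum at ωB97M-V/def2-TZVP//B3LYP-D3(BJ)/def2-SVP in the gas phase lies 9.6 kcal/mol over the calculated value.

Let us go through the kinds of energy, one at a time. Zero-point energy is the vibrational energy that a molecule keeps even in its lowest vibrational state, and bare electronic energy leaves it out. With that term in place we write a barrier of 11.2 kcal/mol at ωB97M-V/def2-TZVP//B3LYP-D3(BJ)/def2-SVP in the gas phase, in electronic energy with zero-point energy, above the reactant at its lowest located minimum.

Enthalpy comes next, with a barrier of 11.0 kcal/mol at ωB97M-V/def2-TZVP//B3LYP-D3(BJ)/def2-SVP in the gas phase, in enthalpy, above the reactant at its lowest located minimum.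

On to free energy, where we have a barrier of 11.9 kcal/mol at ωB97M-V/def2-TZVP//B3LYP-D3(BJ)/def2-SVP in the gas phase, in free energy (harmonic, 1 atm), above the reactant at its lowest located minimum.

The treatment of the low modes brings a barrier of 11.7 kcal/mol at ωB97M-V/def2-TZVP//B3LYP-D3(BJ)/def2-SVP in the gas phase, in free energy (low modes after Grimme, 1 atm), above the reactant at its lowest located minimum.

Now the standard state, which gives us a barrier of 11.9 kcal/mol at ωB97M-V/def2-TZVP//B3LYP-D3(BJ)/def2-SVP in the gas phase, in free energy (harmonic, 1 M), above the reactant at its lowest located minimum.

Now we keep the geometries and turn to the methods. Across the functionals, the barrier in electronic energy above the reactant at its lowest located minimum in the gas phase, always with the saddle point and the minima on both sides as optimised at B3LYP-D3(BJ)/def2-SVP, comes to 8.9 kcal/mol at B3LYP-D3(BJ)/def2-SVP, 16.2 kcal/mol at M06-2X/6-31G(d), 14.6 kcal/mol at M06-2X/def2-TZVP, 9.9 kcal/mol at PBE0-D3(BJ)/def2-TZVP and 12.4 kcal/mol at ωB97M-V/def2-TZVP.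

With B3LYP-D3(BJ)/def2-SVP as the reference, M06-2X/def2-TZVP//B3LYP-D3(BJ)/def2-SVP gives a barrier, counted from the reactant at its lowest located minimum, that is 5.7 kcal/mol higher, in electronic energy in the gas phase.

Solvent comes last. For the first of our two solvents, at B3LYP-D3(BJ)/def2-SVP, in electronic energy, the SMD (solvation model based on density) continuum model of toluene in place of the gas phase lowers the barrier, counted from the reactant at its lowest located minimum, by 1.8 kcal/mol. Then for the second, at B3LYP-D3(BJ)/def2-SVP, in electronic energy, the SMD (solvation model based on density) continuum model of acetonitrile in place of the gas phase lowers the barrier, counted from the reactant at its lowest located minimum, by 3.4 kcal/mol.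

Where does the step lead? We arrive at a reaction energy of -24.7 kcal/mol at ωB97M-V/def2-TZVP//B3LYP-D3(BJ)/def2-SVP in the gas phase, in electronic energy, between the minima at the two ends of the path.

The blind forecast of -22.0 kcal/mol for the reaction energy in electronic energy between the reactant and the product, each at its lowest located minimum at ωB97M-V/def2-TZVP//B3LYP-D3(BJ)/def2-SVP in the gas phase lies 2.7 kcal/mol over the calculated value.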